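The ring in which the bonds change has six atoms, and it stands on the left of the reaction as drawn: `O=[S@:2]1[O:4][CH2:5][CH:7]=[CH:3][C@H:1]1c1ccncc1>>O=[S:2]=[O:4].c1cc(/[CH:1]=[CH:3]/[CH:7]=[CH2:5])ccn1`. As drawn, from left to right, this step is a retro-hetero-Diels-Alder loss of sulfur dioxide from a sultine to a diene.

The left side holds one molecule, the sultine `O=[S@:2]1[O:4][CH2:5][CH:7]=[CH:3][C@H:1]1c1ccncc1`. Its ring runs from S2 through O4, C5, C7, C3 and C1 back to S2, and C7 and C3 share the one carbon-carbon double bond of that ring. The right side holds two molecules: sulfur dioxide, `O=[S:2]=[O:4]`, and the diene `[CH2:5]=[CH:7]/[CH:3]=[CH:1]/c1ccncc1`, an open chain in which C1, C3, C7 and C5 stand in a row. C1-S2 breaks and C5-O4 breaks, which opens the ring at two places and separates S2 and O4 from the carbon chain. Every new double bond joins atoms already bonded on the left: C1-C3 rises to a double bond, C7-C5 rises to a double bond and O4-S2 rises to a double bond, while C3-C7 drops to a single bond. C1 bears one hydrogen and a pyridine ring, joined through the ring carbon opposite the nitrogen. C5 is a methylene group in the sultine and a methylene end in the diene. S2 carries a doubly bonded oxygen without a label, the second oxygen of sulfur dioxide. C1 and S2 are drawn as stereocentres on the left; the right side has none, and the double bond between C1 and C3 is drawn trans.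

For both reaction energies the reactant side's energy is taken off the product side's: a difference between the separate, relaxed molecules of the two sides; the class is one in which one molecule becomes two; a single level serves throughout, B3LYP-D3(BJ)/def2-SVP in the gas phase, for geometries and harmonic frequencies too; free energies are for ideal gases at 298.15 K, each species at 1 atm. The electronic reaction energy of this step, 11.3 kcal/mol, becomes -5.2 kcal/mol in free energy: the correction amounts to -16.5 kcal/mol. -14.3 kcal/mol is the entropy term by itself: splitting one molecule into two trades vibration for translation and rotation; the remaining -2.2 kcal/mol of the correction comes from zero-point energy and thermal enthalpy. Whatever the class, over 8,144 computed steps in which one molecule becomes two, the largest with 24 non-hydrogen atoms, the median of the corrections is -15.1 kcal/mol and four in five fall between -17.1 kcal/mol and -13.3 kcal/mol; a step of an unknown class can go by this: take 15.1 kcal/mol off its electronic reaction energy, give or take 2.0 kcal/mol. That margin comes from the steps counted, most of which lose a small molecule, and does not hold for every class: many steps that split a molecule take off about 18 kcal/mol. Set apart as this class, 326 counted steps show a median correction of -16.3 kcal/mol, with -17.0 kcal/mol to -15.7 kcal/mol for four in five; this step's own correction lies inside that range. For a further step of the class: take 16.3 kcal/mol off its electronic reaction energy to obtain the one in free energy; margin 0.7 kcal/mol (how far that range reaches from its median); it is the correction's spread that the margin measures: how accurate the reaction energy is at this level is another matter. On this step, by the count of molecules alone, 11.3 kcal/mol less 15.1 kcal/mol gives -3.8 kcal/mol, 1.4 kcal/mol from the computed -5.2 kcal/mol: inside the count's margin of 2.0 kcal/mol. By the class's median, 11.3 kcal/mol less 16.3 kcal/mol, the estimate for this step is -5.0 kcal/mol: a gap of 0.2 kcal/mol to the computed -5.2 kcal/mol, inside the class's margin of 0.7 kcal/mol; here the class's rule comes nearer. The def2-SVP basis is too small for the bonds of oxidised sulfur. This step's electronic reaction energy is better taken from ωB97M-V/def2-TZVP, which on the same geometries gives +5.9 kcal/mol.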